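How far along its path does the saddle point of the step `CC[C:3]#[N+:4][CH2-:9].C/[CH:8]=[N:6]/C>>CC[C:3]1=[N:4][CH2:9][N:6](C)[C@@H:8]1C` lie, and where does that place the step among others of its class?

The bonds to be made are C3-C8 and C9-N6: two bonds form, and none breaks. C8-N6 drops to a single bond.

The step drawn here, read from left to right, is a 1,3-dipolar cycloaddition of a nitrile ylide to an imine.

On the left stand two molecules. The nitrile ylide `[CH2-:9][N+:4]#[C:3]CC` is an open chain, and its reacting atoms run C3, N4, C9 in that order. C3 is triply bonded to N4, and N4 is singly bonded to C9. As drawn, N4 carries a formal positive charge and C9 a formal negative charge, and the molecule as a whole is neutral. C3 bears an ethyl group. C9 is a methylene end and bears only its two hydrogens. N4 bears no group of its own.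

The imine `C/[CH:8]=[N:6]/C` has its reacting atoms in the double bond between C8 and N6. C8 bears a methyl group and one hydrogen, and N6 bears a methyl group. Both of these methyl groups stand directly on reacting atoms, as the ethyl group does on C3.

The pairing of the atoms is read from the labels. C3 of the ylide joins C8 of the imine, a carbon meeting a carbon. C9 joins N6, a carbon meeting a nitrogen.

The product `CC[C:3]1=[N:4][CH2:9][N:6](C)[C@@H:8]1C` holds a five-membered ring. Going round it, one meets C3, N4, C9, N6 and C8, and then C3 again. In the product, C3 carries the ethyl group, is doubly bonded to N4 and is singly bonded to C8. C9 is a methylene group between N4 and N6. N6 carries its methyl group and has three single bonds. C8 carries its methyl group and its hydrogen and is bonded to C3 and N6; it is a stereocentre, drawn with one defined configuration. The product bears no formal charge.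

Energies are electronic, at B3LYP-D3(BJ)/def2-SVP in the gas phase, counted from the complex of the two partners; how far a bond has come means the share made of its change in Wiberg bond order between the path's two ends.

10.6 kcal/mol is the barrier, -56.0 kcal/mol the reaction energy.

At the saddle point C3-C8 measures 2.32 Å (bond order 0.28) and C9-N6 measures 2.34 Å (bond order 0.24).

26%: so far, on the mean, the two forming bonds have come at the saddle point; over 34 steps of the class, computed alike, the median is 26%, and the middle eight tenths run from 25% to 27%: this step lies at that median.

Halved at the median of their reaction energies, -56.4 kcal/mol, these steps show a median of 26% at the saddle points of the more downhill half and of 26% in the other half: within a point of each other: in this class the two halves do not part; this step is of the less downhill half.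

Its class beside two others computed alike, in the order of their median reaction energies; each gives that median and the median of how far the bonds have come at the saddle points: this step's own class, 34 steps: -56.4 kcal/mol, 26%; 43 steps of the kind an uncatalysed four-centre hydrosilylation of carbon dioxide: -12.1 kcal/mol, 49%; 72 steps of the kind a [2,3]-sigmatropic rearrangement of a propargylic sulfenate to an allenyl sulfoxide: +4.1 kcal/mol, 50%.

A next step of this step's class has one point to allow for around the class's median: eight of ten or more of its steps keep within that. At the more reliable ωB97M-V/def2-TZVP the median reaction energy for the [2,3]-sigmatropic rearrangement of a propargylic sulfenate to an allenyl sulfoxide would be about -4 kcal/mol in place of +4.1 kcal/mol, so over half of the steps counted for it are downhill, not uphill.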